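Which groups sit on or next to the reacting atoms in `[CH3:4][OH:1].C/[CH:6]=[N:3]/c1ccc(F)cc1>>[CH2:4]=[O:1].C[CH2:6][NH:3]c1ccc(F)cc1`? On the left stand two molecules: methanol, `[CH3:4][OH:1]`, and an imine, `C/[CH:6]=[N:3]/c1ccc(F)cc1`. In methanol, C4 carries three hydrogens, H4 among them, and is joined to O1, which carries H1. In the imine, C6 carries a methyl group and one hydrogen and is doubly bonded to N3. N3 carries a six-membered benzene ring, with a fluorine para to the nitrogen. As drawn, the methyl group and the ring stand on opposite sides of the C6-N3 double bond.

The step drawn here, read from left to right, is an uncatalysed transfer of two hydrogens from an alcohol to an imine.

Where does each transferred hydrogen go? H4 travels from carbon to carbon: H4-C4 breaks and H4-C6 forms. H1 travels from oxygen to nitrogen: O1-H1 breaks and H1-N3 forms. That makes two bonds that form and two that break, and each hydrogen changes partner between the two molecules.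

What becomes of the bonds between the heavy atoms? C4-O1 rises to a double bond, and C6-N3 drops to a single bond. The alcohol's carbon and oxygen stay joined, and so do the imine's carbon and nitrogen. Both pairs lose or gain only hydrogens, and no new bond joins a heavy atom of one molecule to a heavy atom of the other.

What stands on the right, then? Methanol has become formaldehyde, `[CH2:4]=[O:1]`, in which C4 keeps its two remaining hydrogens and O1 carries none. The imine has become a secondary amine, `C[CH2:6][NH:3]c1ccc(F)cc1`. Its C6 now carries the methyl group and two hydrogens, which together make an ethyl group on nitrogen, and N3 carries that ethyl group, the ring and the former H1.

Which parts of the structures stay as they were? The methyl group on C6, the benzene ring and its fluorine, and the two unnamed hydrogens on C4 appear unchanged on both sides. The named atoms C4, O1, C6 and N3, with H4 and H1 between them, are the whole of the reacting set.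

At B3LYP-D3(BJ)/def2-SVP in the gas phase: electronic energies, counted from the complex of the two partners; a bond's progress is the share made of its change in Wiberg bond order between the path's two ends. 31.7 kcal/mol is the barrier, +1.9 kcal/mol the reaction energy. The saddle point has H4-C6 at 1.52 Å (bond order 0.33), H1-N3 at 1.13 Å (bond order 0.62), H4-C4 at 1.28 Å (bond order 0.59) and O1-H1 at 1.39 Å (bond order 0.27).

52%: so far, on the mean, the four forming and breaking bonds have come at the saddle point; over 76 steps of the class, computed alike, the median is 52%, and the middle eight tenths run from 49% to 56%: this step lies inside that span. These steps split at their median reaction energy, +3.8 kcal/mol: the less uphill half has its saddle points at a median of 50%, the other half at 54%: in this class the bonds have come less far at the saddle points of the less uphill steps; this step is of the less uphill half. Three classes, computed alike and ordered by their median reaction energies, each with that median and, behind it, the median of how far the bonds have come at its saddle points: 55 steps of the kind a 1,3-dipolar cycloaddition of a nitrile sulfide to a nitrile: -51.7 kcal/mol, 20%; 96 steps of the kind a [2,3]-sigmatropic rearrangement of an allylic sulfoxide or selenoxide (the Mislow-Evans type): -10.2 kcal/mol, 45%; this step's own class, 76 steps: +3.8 kcal/mol, 52%. A next step of this step's class has 4 points to allow for around the class's median: eight of ten or more of its steps keep within that; less far the less uphill that next step is. At the more reliable ωB97M-V/def2-TZVP the median reaction energy for the [2,3]-sigmatropic rearrangement of an allylic sulfoxide or selenoxide would be about -1 kcal/mol in place of -10.2 kcal/mol. By experiment, the equilibrium between an allylic sulfoxide and its sulfenate usually lies on the side of the sulfoxide.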